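Which number is "the barrier" of this step, when one saddle point can be quoted in several ways?

Let us begin with the structures, because the groups on the reacting atoms are there to be read: `C[CH:6]=[N+:8]=[N-:4].CS(=O)(=O)[C:1](C)=[CH2:9]>>CS(=O)(=O)[C@@:1]1(C)[C@H:6](C)[N:8]=[N:4][CH2:9]1`. In the first molecule, C6 carries a methyl group and a hydrogen, and it is joined to N8, which is joined in turn to the terminal N4. In the second molecule, C1 carries a methyl group and a methylsulfonyl group, and a double bond links it to C9, a methylene end. Two bonds form, C6-C1 and N4-C9, and the product has a ring of five atoms: C1, C6, N8, N4 and C9. C6-N8 drops to a single bond, and so does C1-C9.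

The step drawn here, read from left to right, is a 1,3-dipolar cycloaddition of a diazo compound to an alkene.

Now your question can be put more exactly. How high does this saddle point stand above the two separate molecules? What number does each kind of energy give it? What does the choice of standard state do to a free energy? Each number below belongs to the same saddle point, so keep an eye on the kind of energy attached to it.

We need a convention to start from, and here the level is ωB97M-V/def2-TZVP//B3LYP-D3(BJ)/def2-SVP in the gas phase, energies are told in electronic energy and a barrier is measured from the separated molecules, save where something else is named. On this footing, the calculation gives a 7.3 kcal/mol barrier at ωB97M-V/def2-TZVP//B3LYP-D3(BJ)/def2-SVP in the gas phase, in electronic energy, above the separated molecules.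

The next kind of energy on the ladder carries a 9.3 kcal/mol barrier at ωB97M-V/def2-TZVP//B3LYP-D3(BJ)/def2-SVP in the gas phase, in electronic energy with zero-point energy, above the separated molecules. Enthalpy comes after it, with an 8.3 kcal/mol barrier at ωB97M-V/def2-TZVP//B3LYP-D3(BJ)/def2-SVP in the gas phase, in enthalpy, above the separated molecules. Free energy is the next kind, and here the step has a 23.1 kcal/mol barrier at ωB97M-V/def2-TZVP//B3LYP-D3(BJ)/def2-SVP in the gas phase, in free energy (harmonic, 1 atm), above the separated molecules. The treatment of the low modes is a further choice, and with it the step carries a 23.1 kcal/mol barrier at ωB97M-V/def2-TZVP//B3LYP-D3(BJ)/def2-SVP in the gas phase, in free energy (low modes after Grimme, 1 atm), above the separated molecules.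

A standard state is the reference condition at which each species enters a free energy, and for dissolved species that condition is a fixed molar concentration.

Counted that way, the step has a 21.2 kcal/mol barrier at ωB97M-V/def2-TZVP//B3LYP-D3(BJ)/def2-SVP in the gas phase, in free energy (harmonic, 1 M), above the separated molecules. With the low modes treated as well, the figure to quote is a 21.2 kcal/mol barrier at ωB97M-V/def2-TZVP//B3LYP-D3(BJ)/def2-SVP in the gas phase, in free energy (low modes after Grimme, 1 M), above the separated molecules.

Where does the step lead? The step shows a reaction energy of -27.3 kcal/mol at B3LYP-D3(BJ)/def2-SVP in the gas phase, in electronic energy, between the minima at the two ends of the path. It also shows a reaction energy of -35.6 kcal/mol at ωB97M-V/def2-TZVP//B3LYP-D3(BJ)/def2-SVP in the gas phase, in electronic energy, between the minima at the two ends of the path.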